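The bonds to account for in `CC(=O)OC[C:3](COC(C)=O)=[C:9]=O.C[C:4]#[CH:5]>>CC(=O)OC[C:3]1(COC(C)=O)[C:9](=O)[C:4](C)=[CH:5]1` are these: C3-C5 and C9-C4 form, and C3-C9 drops to a single bond. C4-C5 is a triple bond in `[CH:5]#[C:4]C` and a double bond in `CC(=O)OC[C:3]1(COC(C)=O)[CH:5]=[C:4](C)[C:9]1=O`. No bond is lost outright. What has to be known about the atoms themselves? C3 carries two methylene groups, each with an acetate ester on its oxygen, and C9 holds the ketene oxygen. C4 bears the methyl group and C5 its hydrogen. In the drawn product, C3, C9, C4 and C5 make a four-membered ring, with C9 as the ketone carbon.

As drawn, from left to right, this step is a [2+2] cycloaddition of a ketene with an alkyne to a cyclobutenone.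

A careful reader asks what stands behind any barrier quoted for this step. Where were the structures found? The saddle point and the minima on both sides were optimised at B3LYP-D3(BJ)/def2-SVP, and each further level is a single point on those geometries. How high is the barrier at each level? What is the reaction energy at each? By how much does each level differ from the geometry's own?

For the numbers to come, the level is B3LYP-D3(BJ)/def2-SVP in the gas phase and the energies are given in electronic energy, unless something else is named; a barrier is counted from the separated molecules. The starting figure is a barrier of 21.1 kcal/mol in electronic energy above the separated molecules at B3LYP-D3(BJ)/def2-SVP in the gas phase. Does that figure stand once the energy is taken at another level? The calculation next offers a barrier of 25.5 kcal/mol in electronic energy above the separated molecules at M06-2X/6-31G(d)//B3LYP-D3(BJ)/def2-SVP in the gas phase. Its companion with the other basis set yields a barrier of 28.2 kcal/mol in electronic energy above the separated molecules at M06-2X/6-311+G(d,p)//B3LYP-D3(BJ)/def2-SVP in the gas phase. The second family of levels opens with a barrier of 24.8 kcal/mol in electronic energy above the separated molecules at ωB97X-D/def2-SVP//B3LYP-D3(BJ)/def2-SVP in the gas phase. Its companion brings a barrier of 26.7 kcal/mol in electronic energy above the separated molecules at ωB97X-D/6-311+G(d,p)//B3LYP-D3(BJ)/def2-SVP in the gas phase.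

And the product side? What lies between the two separated reactants and `CC(=O)OCC1(COC(C)=O)C=C(C)C1=O` in energy? The geometry's own level has a reaction energy in electronic energy between the separate, relaxed molecules of the two sides at B3LYP-D3(BJ)/def2-SVP in the gas phase that comes to -44.5 kcal/mol. The first single point brings a reaction energy in electronic energy between the separate, relaxed molecules of the two sides at M06-2X/6-31G(d)//B3LYP-D3(BJ)/def2-SVP in the gas phase that comes to -45.7 kcal/mol. The second brings a reaction energy in electronic energy between the separate, relaxed molecules of the two sides at M06-2X/6-311+G(d,p)//B3LYP-D3(BJ)/def2-SVP in the gas phase that comes to -39.9 kcal/mol. The third brings a reaction energy in electronic energy between the separate, relaxed molecules of the two sides at ωB97X-D/def2-SVP//B3LYP-D3(BJ)/def2-SVP in the gas phase that comes to -50.2 kcal/mol. The fourth brings a reaction energy in electronic energy between the separate, relaxed molecules of the two sides at ωB97X-D/6-311+G(d,p)//B3LYP-D3(BJ)/def2-SVP in the gas phase that comes to -44.5 kcal/mol.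

There remains the last question, the size and direction of each shift in the barrier. Taken in the same order, going from B3LYP-D3(BJ)/def2-SVP to M06-2X/6-31G(d)//B3LYP-D3(BJ)/def2-SVP, in electronic energy in the gas phase, raises the barrier, counted from the separated molecules, by 4.4 kcal/mol. For the next level, going from B3LYP-D3(BJ)/def2-SVP to M06-2X/6-311+G(d,p)//B3LYP-D3(BJ)/def2-SVP, in electronic energy in the gas phase, raises the barrier, counted from the separated molecules, by 7.1 kcal/mol. In the second family, going from B3LYP-D3(BJ)/def2-SVP to ωB97X-D/def2-SVP//B3LYP-D3(BJ)/def2-SVP, in electronic energy in the gas phase, raises the barrier, counted from the separated molecules, by 3.7 kcal/mol. For its companion, going from B3LYP-D3(BJ)/def2-SVP to ωB97X-D/6-311+G(d,p)//B3LYP-D3(BJ)/def2-SVP, in electronic energy in the gas phase, raises the barrier, counted from the separated molecules, by 5.6 kcal/mol.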